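`[CH:7]#[N+:3][O-:4].COC(=O)[C:5]#[N:6]`

In the reaction as drawn, a single hydrogen sits on C7 of the one molecule and the ester group sits on C5 of the other: `[CH:7]#[N+:3][O-:4].COC(=O)[C:5]#[N:6]>>COC(=O)[c:5]1[o:4][n:3][cH:7][n:6]1`.

The step drawn here, read from left to right, is a 1,3-dipolar cycloaddition of a nitrile oxide to a nitrile.

What is the nitrile oxide here? It is an open chain of three heavy atoms, C7, N3 and O4. C7 is triple-bonded to N3 and bears the hydrogen. N3 carries a formal positive charge and O4 a formal negative charge. Nothing else is attached to this chain.

What is the nitrile? It is methyl cyanoformate. Its cyano group consists of C5 triple-bonded to N6, and N6 is the terminal atom, with no substituent. C5 is bonded directly to the carbonyl carbon of the ester group, whose other oxygen carries a methyl group. The atoms of the ester group are unlabelled, and none of its bonds appears among those that change.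

Which new bonds join the two molecules? C7-N6 forms, linking the carbon of the nitrile oxide to the nitrogen of the cyano group. O4-C5 forms, linking the oxygen of the nitrile oxide to the cyano carbon. At the saddle point the reacting atoms form a ring of five atoms: C5, N6, C7, N3 and O4.

What becomes of the two triple bonds? C7-N3 drops to a double bond, and N6-C5 drops to a double bond.

What is new in the product? It has a five-membered ring closed by the two new bonds, and the formal charges are gone. C7 bears its hydrogen, and C5 bears the ester group as the substituent of the ring.

Both barriers are electronic energies in the gas phase, counted from the separated molecules, on geometries from B3LYP-D3(BJ)/def2-SVP.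

This step's barrier reads 16.7 kcal/mol at M06-2X/def2-TZVP and 14.3 kcal/mol at ωB97M-V/def2-TZVP, a move by -2.4 kcal/mol.

Its class, 32 steps computed alike, has a median of -2.9 kcal/mol for that change, with eight of ten from -3.2 kcal/mol to -2.4 kcal/mol: this step lies at the upper edge of that span.

What to allow for on a next step of this class computed alike: 0.5 kcal/mol around the barrier at M06-2X/def2-TZVP with the class's median added, as in eight of ten or more of these steps.

For this step the sum is 13.8 kcal/mol and the barrier at ωB97M-V/def2-TZVP 14.3 kcal/mol: 0.5 kcal/mol apart, within the allowance; without the median added the miss is 2.4 kcal/mol; this step is one of the 32 steps counted.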